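`CC[C:3](C(=O)OC)=[N+:9]=[N-:6].FC(F)(F)[C:5]#[CH:8]`

Note to self, structures before anything else. C3 carries an ethyl group and a methyl ester group and is drawn with a double bond to N9; N9 has a second double bond on to N6, with the formal plus charge on N9 and the formal minus charge on N6. On the other partner, C5 and C8 share the triple bond: C5 carries the trifluoromethyl group, and C8 carries one hydrogen.

The reaction as drawn is `CC[C:3](C(=O)OC)=[N+:9]=[N-:6].FC(F)(F)[C:5]#[CH:8]>>CC[C@:3]1(C(=O)OC)[N:9]=[N:6][CH:8]=[C:5]1C(F)(F)F`.

Now read the product off atom by atom. C3 ends up bonded to C5, and N6 ends up bonded to C8, so the two ends of the carbon-nitrogen-nitrogen chain reach the two alkyne carbons and a five-membered ring closes. Walk round it: C3, N9, N6, C8, C5, back to C3. C5, with the trifluoromethyl group, is the ring neighbour of C3, and C8, with its hydrogen, is the ring neighbour of N6. Two bonds form, C3-C5 and N6-C8, in the same step. C3-N9 drops to a single bond, and C5-C8 drops to a double bond. N9-N6 is drawn double on both sides of the arrow. The formal charges on N9 and N6 are absent from the product as drawn. C3 now has four single bonds, to the ethyl group, the ester carbon, N9 and C5, and it is drawn as a stereocentre with one configuration. No hydrogen moves: C8 keeps its own.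

At the saddle point the reacting atoms form a ring of five atoms, and the ester carbonyl group there is s-trans to the reacting C3-N9 double bond. So how high is that saddle point?

Each number in a solvent rests on single points at the gas-phase geometries, in electronic energy at B3LYP-D3(BJ)/def2-SVP, and is set against the gas phase; the barrier is counted from the complex of the two partners; up to 0.5 kcal/mol counts as about the same. The calculation gives a barrier of 15.7 kcal/mol in the gas phase for this ring closure. In acetonitrile the conductor-like model raises the barrier by 0.5 kcal/mol and SMD raises it by 0.2 kcal/mol: both count as about the same as in the gas phase. In toluene the conductor-like model raises the barrier by 0.3 kcal/mol and SMD raises it by 0.1 kcal/mol: both count as about the same as in the gas phase. In the conductor-like model the barrier comes out about the same in acetonitrile and in toluene: 0.2 kcal/mol apart. Charges are IAO charges. The labelled atoms are C3, the carbon with the ethyl and ester groups; N9 and N6, the two diazo nitrogens; and C5 and C8, the two alkyne carbons; at them C3-C5 and N6-C8 form, C3-N9 drops to a single bond and C5-C8 drops to a double bond. At the transition state the labelled atoms bear 0.16 e less charge, signs aside, than at the reactant end of the path. Take 100 steps computed alike whose labelled atoms bear over 0.10 e less charge, signs aside, at the transition state: acetonitrile in the conductor-like model lowers the barrier in 31 of them, leaves it about the same in 35 and raises it in 34; this step is among the 35 with about the same barrier; in SMD acetonitrile leaves this step's barrier about the same.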